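Bonds to make and break in `CC/[CH:3]=[C:5](\F)C(=[OH+])[CH:8]=[CH2:2]>>CC[C@H:3]1[CH2:2][CH+:8]C(O)=[C:5]1F`: C2-C3 forms, and no bond breaks outright. C2-C8 drops to a single bond, and C5-C3 drops to a single bond. The step drawn here, read from left to right, is a Nazarov cyclisation.

Now to what sits on those atoms. C2 is a plain methylene end, with two hydrogens and nothing else. C8 carries one hydrogen and ties C2 to the oxygen-bearing carbon. C3 has one hydrogen and the ethyl group. C5 has the fluorine and is bonded to that same oxygen-bearing carbon, so the chain runs C2, C8, oxygen-bearing carbon, C5, C3. Closing C2-C3 joins its two ends into a five-membered ring. Note where the formal positive charge is drawn: on the oxygen in the reactant, on C8 in the product, where the oxygen has become a hydroxyl group and its carbon is double-bonded to C5.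

Open points for me: how long is the new bond at the saddle point, how far has it come there, do its two carbons take on charge, and what does the whole thing cost?

By bond order is meant the Wiberg bond order in the IAO basis, by charge the IAO charge, at B3LYP-D3(BJ)/def2-SVP.

Start with the geometry. The calculation shows C2-C3 measuring 2.15 Å at the transition state, and the closed ring has C2-C3 measuring 1.54 Å at the product end of the path.

How far has each bond moved? The saddle-point structure carries a C2-C3 bond order of 0.41 at the transition state, a C2-C8 bond order of 1.43 and a C5-C3 bond order of 1.34. C2-C3 stands at 40% of its change in bond order. This is an early transition state, and along the path the bonds change in one stage.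

Next, the charge question, taking each end of the new bond in turn. The path starts with C2 with a charge of -0.16 e at the reactant end of the path and then has C2 with a charge of -0.18 e at the transition state. At the other end it starts with C3 with a charge of -0.01 e at the reactant end of the path and then has C3 with a charge of -0.05 e at the transition state.

Now the cost. Energies are given in electronic energy at ωB97M-V/def2-TZVP//B3LYP-D3(BJ)/def2-SVP in the gas phase, unless something else is named, and a barrier is counted from the reactant at its lowest located minimum. For the climb to the saddle point, the calculation arrives at a barrier in electronic energy above the reactant at its lowest located minimum at ωB97M-V/def2-TZVP//B3LYP-D3(BJ)/def2-SVP in the gas phase that comes to 20.6 kcal/mol.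

And where does the step end? The ring closure finishes with a reaction energy of -4.9 kcal/mol in electronic energy between the separate, relaxed molecules of the two sides at ωB97M-V/def2-TZVP//B3LYP-D3(BJ)/def2-SVP in the gas phase.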